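Start with the groups on the reacting atoms in `COC(=O)c1ccc([C:5](=[CH2:4])[N-:3][N+:8]#[C:6]C)cc1>>COC(=O)c1ccc([C:5]2=[N:3][N:8]=[C:6](C)[CH2:4]2)cc1`: C5 carries a benzene ring with a methyl ester group at the opposite ring position, C6 carries a methyl group, and C4 is a methylene end. The step drawn here, read from left to right, is a 1,5-electrocyclisation of an N-vinyl nitrile imine.

What do you have on the left? Walk along the chain from the methylene end: C4 is double-bonded to C5, C5 is single-bonded to N3, N3 is single-bonded to N8, and N8 is triple-bonded to C6. You are looking at an open chain of five atoms, with three carbons and two nitrogens, and the two nitrogens stand side by side in its middle. Which charges are drawn? N3 bears a formal negative charge and N8 a formal positive charge, and the molecule as a whole is neutral. The benzene ring and the ester group hang on the chain at C5, and none of their bonds changes.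

Which bond has to form? Look at the two ends of the chain, C4 and C6. C6-C4 forms, so the chain closes on itself. And what happens along the chain? N3-C5 rises to a double bond. C5-C4 drops to a single bond. C6-N8 drops from a triple bond to a double bond. No bond breaks in this step.

The product has a new five-membered ring of three carbons and two nitrogens, and neither nitrogen bears a formal charge. C4 is now a methylene group in that ring, bonded to C5 and C6, while C5 keeps the benzene ring and C6 keeps the methyl group.

Both barriers count from the reactant at its lowest located minimum, at B3LYP-D3(BJ)/def2-SVP, with geometries and harmonic frequencies of that level, as an ideal gas at 298.15 K and 1 atm; in this class one molecule passes through the saddle point. Added here are the changes in zero-point energy and thermal enthalpy and the entropy term, which is minus the temperature times the change in entropy. 17.2 kcal/mol in electronic energy, 17.8 kcal/mol in free energy: a correction of +0.6 kcal/mol. The entropy term alone comes to +1.9 kcal/mol: a single molecule keeps its translation and nearly all its rotation on the way to the saddle point. 99 reactions of the class are counted: their median correction is +0.7 kcal/mol, and four of five run from -0.1 kcal/mol to +1.2 kcal/mol; here it lies inside that range. For a further reaction of the class: its electronic barrier plus 0.7 kcal/mol, margin 0.8 kcal/mol: enough in at least four of five counted reactions. This reaction's own sum, 17.9 kcal/mol, misses the computed 17.8 kcal/mol by 0.1 kcal/mol: inside the margin.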